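The bonds to make and break amount to one in `C[C:3]1(C)[S:5][CH:4]=[CH:2][CH:1]=[C:7]1c1cccc(Cl)c1>>C[C:3](C)=[C:7](c1cccc(Cl)c1)/[CH:1]=[CH:2]\[CH:4]=[S:5]`: S5-C3 breaks, and no new link between separate atoms forms. The starting material is a six-membered ring of one sulfur and five carbons, with two carbon-carbon double bonds in it. The saturated ring carbon C3 carries two methyl groups and stands between S5 and C7. C7 carries a benzene ring with a chlorine meta to the point of attachment. C1, C2 and C4 each bear one hydrogen, and C4 is the other neighbour of S5. As S5-C3 breaks, the ring opens to a chain and the double bonds shift along it. S5-C4 rises to a double bond, which leaves S5 as the sulfur of a thiocarbonyl group at the end of the chain, with C4 bearing its hydrogen. C3-C7 rises to a double bond, and C3 is now the dimethyl end of a new alkene at the other end. C7-C1 drops to a single bond. C1-C2 rises to a double bond, with C7 and C4 cis across it. C2-C4 drops to a single bond.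

A card (a summary in numbers, counted over reactions of one class) of this reaction's class rests on 37 reactions that we have computed ourselves; each is, as drawn, a six-electron ring opening of a 2H-thiopyran, in which the bond from sulfur to the saturated ring carbon breaks, to an open-chain thiocarbonyl compound with a cis middle double bond; all of them start from 2,2-dimethyl-2H-thiopyran, a 2,2-dimethyl-2H-thiopyran with one further group at position 3, 4, 5 or 6, or a 2H-thiopyran whose only group stands at position 6. A barrier counts from the minimum at the reactant end of the path; all energies are electronic, at ωB97M-V/def2-TZVP//B3LYP-D3(BJ)/def2-SVP in the gas phase. 31.6 kcal/mol is the card's median barrier, and 30.2 kcal/mol to 32.4 kcal/mol holds eight of ten of its barriers. With each member left out in turn, the median of the others misses its barrier by 1.2 kcal/mol on the mean and comes within two kcal/mol for 89% of them. The estimate for this reaction is 31.6 kcal/mol: the median of the members beside it. This reaction's own calculation finds a barrier of 30.7 kcal/mol. The range of eight in ten of the card's barriers has this one inside it. 0.9 kcal/mol too high: so the estimate came out, a miss smaller than the card's mean error of 1.2 kcal/mol. At the saddle point, S5-C3 spans 2.61 Å to 2.70 Å over the card's middle eight tenths, is estimated at 2.65 Å and calculated at 2.65 Å.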